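`[Pd+:1](<-[P:4](C)(c1ccccc1)C)([c:6]1c(cc(nc1)OC)N1CC(C1)NC(=O)c1cc2c(nc(n2C)C(F)(F)F)cc1)<-[OH:3][B-:5]([c:2]1sccc1)(O)O`

The thienyl ring sits on B5 through C2, and the pyridyl ring sits on Pd1 through C6. You asked how the thienyl ring gets across to the metal, and this is the step: `[Pd+:1](<-[P:4](C)(c1ccccc1)C)([c:6]1c(cc(nc1)OC)N1CC(C1)NC(=O)c1cc2c(nc(n2C)C(F)(F)F)cc1)<-[OH:3][B-:5]([c:2]1sccc1)(O)O>>[Pd:1](<-[P:4](c1ccccc1)(C)C)([c:6]1cnc(cc1N1CC(C1)NC(=O)c1cc2n(c(nc2cc1)C(F)(F)F)C)OC)([c:2]1cccs1)<-[OH:3][B:5](O)O`

The step is an aryl transfer from boron to palladium (a transmetalation). Pd1-C2 forms and C2-B5 breaks. A neural network potential named OrbMol v2 gave both geometries and energies. At the start C2 is bound to B5 and already reaches the fourth site on Pd1. The phosphine is dimethylphenylphosphine, bound through P4. The remaining site on Pd1 holds O3, a hydroxyl oxygen that also belongs to the anionic boronate on B5.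

The forecaster read the drawing as a cationic palladium centre held beside an anionic boronate, with the ipso carbon of the thienyl ring already in place opposite the phosphine. The forecaster reasoned that the ring through Pd1, O3, B5 and C2 only had to shift, with little reorganisation of the heavy atoms. An electron-rich thienyl carbon on a tetrahedral boronate seemed ready to leave for an electrophilic metal, and the forecaster took the barrier to be low, kept from vanishing by the strain of that ring and by the strong donor facing the incoming carbon. The forecaster placed the saddle point early to mid-way, with the forming bond still longer than its final value and the breaking bond only partly stretched. For the product, the forecaster pictured neutral boron, boric acid held weakly through O3, collapsed charge separation and a strong metal-carbon bond, partly offset by the lost boron-carbon bond and a weakened oxygen donor. That balance looked strongly downhill to the forecaster.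

Now for the calculation. Values are gas-phase electronic energy, counted from the first minimum. The path climbs to a saddle point 7.9 kcal/mol above the start. The barrier rests on a single initial conformer. The forecast of 8.0 kcal/mol for the barrier was 0.1 kcal/mol too high. The second minimum sits 4.0 kcal/mol below the first, which leaves 11.9 kcal/mol for the reverse step. For end minus start the forecast came to -20.0 kcal/mol, 16.0 kcal/mol too low.

Next, look at the geometry. Around Pd1, C2 faces P4 and O3 faces C6 at the top of the barrier. In the starting form Pd1-C2 is 2.45 Å, at the top of the barrier 2.16 Å, in the final form 2.05 Å. The guess for the forming bond at the saddle point, 2.20 Å, proved 0.04 Å too long. In the starting form C2-B5 is 1.65 Å, at the top of the barrier 1.98 Å. On the breaking bond at the transition state the forecaster named 1.88 Å, which is 0.10 Å too short. The angle C2-Pd1-O3 is 66° in the starting form, 78° at the top of the barrier and 87° in the final form. The potential approximates ωB97M-V/def2-TZVPD. B5-O3 is 1.54 Å in the starting form, 1.48 Å at the top of the barrier and 1.40 Å in the final form. Pd1-O3 is 2.15 Å in the starting form and 2.17 Å at the top of the barrier. Pd1-C6 moves from 2.00 Å through 1.99 Å at the top of the barrier to 1.99 Å. Only this step of the coupling was computed, starting from the bound boronate.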